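Two bonds have to be made in `C[Si](C)(C)[C:2](=[O:9])[CH:6]=[C:7]=[O:3].C[C:1](C(F)(F)F)=[O:5]>>C[Si](C)(C)[C:2]1=[CH:6][C:7](=[O:3])[O:5][C@@:1](C)(C(F)(F)F)[O:9]1`: O9-C1 and C7-O5. What has to go? No bond breaks outright. O9-C2, C6-C7 and C1-O5 each drop to a single bond, and C2-C6 rises to a double bond. Do the count with me. You start with three double bonds that take part, and each of them gives up one bond; you end with two new single bonds and one new double bond, so the bookkeeping closes.

Now take the reactants one at a time. What is in the first one? `C[Si](C)(C)[C:2](=[O:9])[CH:6]=[C:7]=[O:3]` carries a trimethylsilyl group on C2, and C2 holds O9 as a carbonyl oxygen. Next along the chain comes C6, which bears the one hydrogen, and then C7, the ketene carbon, with double bonds to C6 and to O3. So O9, C2, C6 and C7 make a chain of four atoms with two double bonds in it. And the second? `C[C:1](=[O:5])C(F)(F)F` is a ketone: C1 bears a methyl group and a trifluoromethyl group, and its double bond runs to O5. That brings two atoms to add to the four.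

Where do the ends of the chain land? O9 joins C1 and C7 joins O5, so the two ketone atoms bridge the ends of the chain. What do you get? The product `C[C@@:1]1(C(F)(F)F)[O:5][C:7](=[O:3])[CH:6]=[C:2]([Si](C)(C)C)[O:9]1` holds a six-membered ring with two oxygen atoms in it. Walk round it with me: C2, C6, C7, O5, C1, O9, and back to C2. O3 stays outside the ring, on C7, and the drawings show a double bond between those two atoms on both sides. The trimethylsilyl group stays on C2. C1 has four different substituents in the product: the methyl group, the trifluoromethyl group, O5 and O9. How high is the pass on the way to that ring?

No structure was relaxed in a solvent: each number there rests on single points at the gas-phase geometries and is set against the gas phase; energies are electronic, at B3LYP-D3(BJ)/def2-SVP, the barrier counted from the complex of the two partners; 0.5 kcal/mol or less counts as about the same.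

The calculation gives this step a barrier of 3.4 kcal/mol in the gas phase.

For acetonitrile, the conductor-like model raises the barrier by 1.4 kcal/mol; SMD raises it by 1.0 kcal/mol.

For toluene, the conductor-like model raises the barrier by 0.8 kcal/mol; SMD raises it by 0.3 kcal/mol: the second counts as about the same as in the gas phase.

Of the two solvents in the conductor-like model, acetonitrile gives the higher barrier, by 0.6 kcal/mol.

By charge is meant the IAO charge.

The labelled atoms are C1 and O5 of the ketone and C2, O9, C6, C7 and O3 of the silicon-bearing reactant; at them O9-C1 and C7-O5 form, O9-C2, C6-C7 and C1-O5 drop to single bonds, and C2-C6 rises to a double bond.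

The labelled atoms bear about as much charge, whatever its sign, at the transition state as at the reactant end of the path.

Of every 100 steps computed alike whose labelled atoms bear about as much charge, signs aside, at the transition state, acetonitrile in the conductor-like model lowers the barrier in 47, leaves it about the same in 35 and raises it in 18: this step is one of the 18 with the higher barrier; in SMD acetonitrile raises this step's barrier.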